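What happens in this step, and how far does its barrier depend on the kind of calculation behind it?

Look at what sits on the reacting atoms in `C[C:8]#[N+:5][S-:9].CN(c1ccccc1)[C:3]#[N:2]>>CN(c1ccccc1)[c:3]1[s:9][n:5][c:8](C)[n:2]1`. As drawn, from left to right, this step is a 1,3-dipolar cycloaddition of a nitrile sulfide to a nitrile.

In the nitrile sulfide `C[C:8]#[N+:5][S-:9]`, a methyl group sits on C8. That carbon is joined by a triple bond to N5, and N5 is joined to S9. This gives a chain of three atoms, C8, N5 and S9, with a formal positive charge on N5 and a formal negative charge on S9. S9 carries nothing beyond N5, and N5 carries nothing beyond its two neighbours in the chain.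

Now take the partner, the nitrile `CN([C:3]#[N:2])c1ccccc1`. Its C3 is joined by a triple bond to N2, and N2 stands at the end of the molecule with no further group on it. On its other side, C3 carries a nitrogen atom, and that nitrogen bears a methyl group and a phenyl group. The phenyl group is a six-membered ring of carbon atoms.

Which bonds change? Two bonds form, and none breaks. C8-N2 is a new bond between the carbon end of the chain and the nitrogen end of the nitrile. S9-C3 is a new bond between the sulfur end of the chain and the nitrile carbon. The triple bonds C8-N5 and N2-C3 of the reactants both stand in the product as bonds of its ring.

What is new in `C[c:8]1[n:5][s:9][c:3](N(C)c2ccccc2)[n:2]1` is a five-membered ring of C3, S9, N5, C8 and N2, and the two formal charges are gone. C8 keeps its methyl group, and C3 keeps its nitrogen with the methyl and phenyl groups.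

On geometries from B3LYP-D3(BJ)/def2-SVP throughout: electronic energies in the gas phase, with barriers from the separated molecules. 2.5 kcal/mol at B3LYP-D3(BJ)/def2-SVP, 6.6 kcal/mol at ωB97M-V/def2-TZVP: this step's barrier moves by +4.1 kcal/mol between the two. The 32 steps of its class computed alike show +3.6 kcal/mol in the median for that change, eight of ten between +2.9 kcal/mol and +4.1 kcal/mol: this step lies at the upper edge of that span. In eight of ten or more of these steps the class's median, added to the barrier at B3LYP-D3(BJ)/def2-SVP, gave the barrier at ωB97M-V/def2-TZVP to within 0.7 kcal/mol: on a next step of the class computed alike allow for that much. For this step the sum is 6.1 kcal/mol and the barrier at ωB97M-V/def2-TZVP 6.6 kcal/mol: 0.5 kcal/mol apart, within the allowance; with nothing added the two barriers lie 4.1 kcal/mol apart; this step is one of the 32 steps counted.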